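In `[CH:6]#[N+:8][NH-:4].CO[C@@H](C)[CH:1]=[O:5]>>CO[C@@H](C)[C@@H:1]1[NH:4][N:8]=[CH:6][O:5]1`, the two ends of the left-hand molecule, C6 and N4, each carry one hydrogen, while C1, the aldehyde carbon of the other molecule, carries one hydrogen and a neighbouring stereocentre bearing a methoxy group and a methyl group. As drawn, from left to right, this step is a 1,3-dipolar cycloaddition of a nitrile imine to a carbonyl group. The nitrile imine is a chain of three heavy atoms: C6 is joined by a triple bond to N8, which bears a formal positive charge, and N8 is joined to N4, which bears a formal negative charge. In the aldehyde, C1 is double-bonded to O5. The product is a single molecule with no formal charges, built on a five-membered ring that holds one oxygen and two adjacent nitrogens. C6-O5 and N4-C1 are new bonds. O5-C1 drops to a single bond, and C6-N8 is drawn as a double bond on the product side. C1 is a stereocentre in the product, bonded to the methoxy-bearing stereocentre. One set of geometries, optimised at B3LYP-D3(BJ)/def2-SVP, serves both levels; each reaction energy is taken between the separate, relaxed molecules of the two sides; all energies are electronic energies in the gas phase. From B3LYP-D3(BJ)/def2-SVP to ωB97M-V/def2-TZVP this step's reaction energy goes from -52.8 kcal/mol to -58.4 kcal/mol: the reaction energy shifts by -5.6 kcal/mol. Among the 67 steps counted for this class, shifts run from -7.6 kcal/mol to -4.9 kcal/mol in eight cases of ten, with a median of -5.9 kcal/mol; this step, one of those counted, lies inside that span. On a further step of the class, the estimate of the reaction energy at ωB97M-V/def2-TZVP is the value at B3LYP-D3(BJ)/def2-SVP less 5.9 kcal/mol, allowing 1.7 kcal/mol, that span's farthest reach from its median; such a margin covers the move from one level to the other and says nothing of the error left at the second. Worked on this step, -52.8 kcal/mol less 5.9 kcal/mol makes -58.7 kcal/mol, against -58.4 kcal/mol at ωB97M-V/def2-TZVP; the difference, 0.3 kcal/mol, is inside the margin.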